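`C[C:7]1=[CH:9][NH:5][C:3]1=O`

A: Start with the ring of four atoms in which everything happens: N5, C3, C7 and C9. In the reactant `C[C:7]1=[CH:9][NH:5][C:3]1=O` they make up the whole ring. C3 bears the carbonyl oxygen, C7 bears a methyl group, C9 bears a hydrogen, and N5 bears a hydrogen.

B: And the product?

A: It is the open chain `[H]/[N:5]=[CH:9]/[C:7](C)=[C:3]=O`. N5-C3 breaks, and that opens the ring. The remaining three ring bonds stay but are redrawn. C3-C7 rises to a double bond. C7-C9 drops to a single bond. N5-C9 rises to a double bond.

B: So one bond is cut and three change their order, all within the same four atoms. The methyl group, the oxygen and the two hydrogens keep their places. What do you want to know?

A: Three things. How long is N5-C3 at the top of the path, and what bond order is left in it there? Where on the path does the transition state lie? And how high is the climb?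

B: Fix the terms before any number.

A: On the bonds, the bond orders are of Wiberg's kind, in the IAO basis and the charges are IAO charges. On the energies, barriers are counted from the minimum at the reactant end of the path; unless something else is named they are given in electronic energy, in the gas phase, at B3LYP-D3(BJ)/def2-SVP.

B: Does the path have a resting place between ring and chain?

A: In the calculation the path runs in one stage.

B: Then walk along it. Which bond do you watch?

A: N5-C3, the only one that is cut. I go to the top of the path and look at the gap between nitrogen and the carbonyl carbon: 46% into the stretch of the path in which the bonds change, the electronic energy at B3LYP-D3(BJ)/def2-SVP in the gas phase stands at 9.6 kcal/mol above the minimum at the reactant end of the path; N5-C3 is 1.89 Å long (bond order 0.50).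

B: Is that point the saddle itself?

A: Yes, the transition state lies at 46% of the stretch of the path in which the bonds change.

B: How does the calculation class that position?

A: By its own measure, judged by how far the bond changes have come, the transition state is central.

B: And where does the breaking bond pass its midpoint?

A: The computed bond orders say that N5-C3 reaches half of its change at 45% of the stretch of the path in which the bonds change.

B: Now the height, stated as a barrier.

A: The geometry's own level has a barrier of 9.6 kcal/mol in electronic energy above the minimum at the reactant end of the path at B3LYP-D3(BJ)/def2-SVP in the gas phase.

B: Is there a second opinion on the same geometries?

A: The single-point energies yield a barrier of 12.8 kcal/mol in electronic energy above the minimum at the reactant end of the path at ωB97M-V/def2-TZVP//B3LYP-D3(BJ)/def2-SVP in the gas phase.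

B: Go on past the top. What is there to look at near the product end?

A: The same two atoms again. The questions are how wide the gap between N5 and C3 has become, what bond order still links them, and where the energy stands against the starting ring.

B: Then give me the end of the stretch.

A: Close to the open chain, 99% into the stretch of the path in which the bonds change, the electronic energy at B3LYP-D3(BJ)/def2-SVP in the gas phase stands at 1.7 kcal/mol below the minimum at the reactant end of the path; N5-C3 is 2.37 Å long (bond order 0.11).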